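`C[C:1]1=[C:6](c2cccc(C#N)c2)[CH2:8]S[CH2:4]1>>C[c:1]1[c:6](-c2cccc(C#N)c2)[cH:8]s[cH:4]1.[H][H]`

`C[C:1]1=[C:6](Cc2ccccc2)[CH2:8]S[CH2:4]1>>C[c:1]1[c:6](Cc2ccccc2)[cH:8]s[cH:4]1.[H][H]`

As drawn, from left to right, either reaction is a loss of dihydrogen from a five-membered ring (a 1,4-elimination across the ring).

The single change between the two structures is the group on C6: in the 3-cyanophenyl member a benzene ring bonded directly to C6 carries a cyano group meta to that bond, and in the benzyl member a methylene carbon links C6 to an unsubstituted phenyl ring. Everything else is shared. Each reactant is a dihydrothiophene, a five-membered ring of four carbon atoms and one sulfur atom with one double bond in the ring. Going round the ring, C1 bears a methyl group and is double-bonded to C6; C6 is joined to the methylene carbon C8, C8 to sulfur, sulfur to the methylene carbon C4, and C4 back to C1. In both reactions the C8-H8 and C4-H4 bonds break and the H8-H4 bond forms. C8-C6 rises to a double bond, C1-C4 rises to a double bond, and C6-C1 drops to a single bond. The varied group sits on an atom that keeps all its bonds to neighbouring atoms, next to C8, which gives up H8, and two bonds from C4. The products are dihydrogen and a thiophene bearing the methyl group on C1 and the varied group on C6.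

A barrier means, for both members, the height above the reactant at its lowest located minimum; no structure is optimised anew for either level: the geometries are those of B3LYP-D3(BJ)/def2-SVP; gaps of 1.0 kcal/mol or less are left uncalled; the kind of energy and the medium stay the same throughout: electronic energy, in the gas phase. At B3LYP-D3(BJ)/def2-SVP one finds a barrier of 59.3 kcal/mol for the 3-cyanophenyl member and of 60.3 kcal/mol for the benzyl member, a gap of 1.0 kcal/mol: too close to call. For the 3-cyanophenyl member the barrier at B3LYP-D3(BJ)/def2-TZVP is 59.5 kcal/mol, for the benzyl member it is 60.8 kcal/mol: the 3-cyanophenyl member has the lower barrier, by 1.3 kcal/mol. With the change of level the 3-cyanophenyl member's barrier moves by +0.2 kcal/mol and the benzyl member's by +0.5 kcal/mol; the gap, the benzyl member's barrier less the 3-cyanophenyl member's, goes from +1.0 kcal/mol to +1.3 kcal/mol: a move of 0.3 kcal/mol. For the 245 pairs counted in this class, which 213 reactions make up, the sizes of the moves have these medians: 0.9 kcal/mol for a barrier, 0.1 kcal/mol for a gap; for eight of ten gaps the move is 0.2 kcal/mol or less; where the gap is called at B3LYP-D3(BJ)/def2-SVP, in 72 pairs, the order holds at B3LYP-D3(BJ)/def2-TZVP in 68, turns in none and is too close to call in 4; the count takes in this pair too. As for a further pair of this class, the gap at B3LYP-D3(BJ)/def2-SVP carries over to B3LYP-D3(BJ)/def2-TZVP as it is, within 0.2 kcal/mol in eight cases of ten; the barriers themselves move at least twice as far: 0.9 kcal/mol in the median against 0.1 kcal/mol; these numbers are on the change of level alone, not on how true either level is. With 0.3 kcal/mol, the move of this pair's gap lies beyond the allowance of 0.2 kcal/mol; too close to call at B3LYP-D3(BJ)/def2-SVP, the pair's order is called at B3LYP-D3(BJ)/def2-TZVP: the 3-cyanophenyl member has the lower barrier.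

How often such an estimate holds was counted on some computed cases of the class; for further cases it may hold less often.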